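`Cl/[CH:1]=[CH:7]/[CH:4]=[CH2:6].O=C/[CH:2]=[CH:5]/Cl`

Two new carbon-carbon bonds have to be made in this step: C6-C2 forms and C1-C5 forms. The partners are the chlorinated diene `Cl/[CH:1]=[CH:7]/[CH:4]=[CH2:6]` and the chlorinated enal `O=C/[CH:2]=[CH:5]/Cl`. In the diene, C6 is the unsubstituted methylene end and C1 is the end that bears chlorine; C4 and C7 lie between them. In the enal, C2 carries the aldehyde group and C5 carries chlorine. As drawn, C6-C4 drops to a single bond, C7-C1 drops to a single bond and C2-C5 drops to a single bond, while C4-C7 rises to a double bond. The product `O=C[C@H:2]1[CH2:6][CH:4]=[CH:7][C@@H:1](Cl)[C@@H:5]1Cl` is a cyclohexene in which the two chlorine-bearing carbons, C1 and C5, are neighbours, and the aldehyde-bearing C2 is joined to the methylene C6. At the saddle point the reacting atoms form a ring of six atoms, with the diene s-cis and the approach endo.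

The structures pose a question that they do not answer. How high is the barrier of this step? And once a value is quoted, a second question arises: which value, given that one saddle point can be evaluated in several ways? What does each level of theory make of the same geometries, and what does a continuum solvent do to the result?

A convention comes before any value: what follows is electronic energy at ωB97M-V/def2-TZVP on geometries from B3LYP-D3(BJ)/def2-SVP in the gas phase wherever nothing else is named, with each barrier counted from the separated molecules. For this cycloaddition the calculation finds a barrier in electronic energy above the separated molecules at ωB97M-V/def2-TZVP//B3LYP-D3(BJ)/def2-SVP in the gas phase that comes to 18.4 kcal/mol.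

This value is one of five obtained on identical structures. In detail, with the saddle point and the minima on both sides kept as optimised at B3LYP-D3(BJ)/def2-SVP, the barrier in electronic energy above the separated molecules in the gas phase comes to 11.5 kcal/mol at B3LYP-D3(BJ)/def2-SVP, 14.0 kcal/mol at M06-2X/6-31G(d), 17.8 kcal/mol at M06-2X/def2-TZVP, 16.5 kcal/mol at ωB97X-D/def2-SVP and 18.4 kcal/mol at ωB97M-V/def2-TZVP. Each of the other levels can also be referred to the level at which the geometries were optimised. With the small Pople-type basis, going from B3LYP-D3(BJ)/def2-SVP to M06-2X/6-31G(d)//B3LYP-D3(BJ)/def2-SVP, in electronic energy in the gas phase, raises the barrier, counted from the separated molecules, by 2.4 kcal/mol. With the same functional and a triple-zeta basis, going from B3LYP-D3(BJ)/def2-SVP to M06-2X/def2-TZVP//B3LYP-D3(BJ)/def2-SVP, in electronic energy in the gas phase, raises the barrier, counted from the separated molecules, by 6.2 kcal/mol. For the range-separated functional in the basis of the geometry, going from B3LYP-D3(BJ)/def2-SVP to ωB97X-D/def2-SVP//B3LYP-D3(BJ)/def2-SVP, in electronic energy in the gas phase, raises the barrier, counted from the separated molecules, by 5.0 kcal/mol. These are statements about one saddle point and its reactants, and they rank none of the methods.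

The medium remains. For toluene, going from the gas phase to a conductor-like polarizable continuum model of toluene at B3LYP-D3(BJ)/def2-SVP, in electronic energy, moves the barrier, counted from the separated molecules, by 0.5 kcal/mol, which counts as about the same. In the other description of that solvent, going from the gas phase to the SMD (solvation model based on density) continuum model of toluene at B3LYP-D3(BJ)/def2-SVP, in electronic energy, moves the barrier, counted from the separated molecules, by 0.5 kcal/mol, which counts as about the same. For acetonitrile, going from the gas phase to a conductor-like polarizable continuum model of acetonitrile at B3LYP-D3(BJ)/def2-SVP, in electronic energy, moves the barrier, counted from the separated molecules, by 0.8 kcal/mol, which counts as about the same. Finally, going from the gas phase to the SMD (solvation model based on density) continuum model of acetonitrile at B3LYP-D3(BJ)/def2-SVP, in electronic energy, moves the barrier, counted from the separated molecules, by 0.4 kcal/mol, which counts as about the same.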